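`c1ccc([C:5]2(c3ccccc3)[N:6]=[N:1][CH2:7][S:9]2)cc1`

Notes to self, step as drawn. C5 carries two phenyl groups, with N6 and S9 as its other two partners, and C7 is a methylene carbon sitting between N1 and S9. The reaction: `c1ccc([C:5]2(c3ccccc3)[N:6]=[N:1][CH2:7][S:9]2)cc1>>c1ccc([C-:5](c2ccccc2)[S+:9]=[CH2:7])cc1.[N:6]#[N:1]`. As drawn, from left to right, this step is a loss of dinitrogen from a 2,5-dihydro-1,3,4-thiadiazole to a reactive thiocarbonyl ylide, which goes on to a thiirane in the Barton-Kellogg olefination.

The left side is one neutral molecule, a five-membered ring of one sulfur, two nitrogens and two carbons. Going round it from C5, the atoms run N6, N1, C7, S9 and back to C5, with a double bond between N6 and N1 and single bonds everywhere else in the ring. Neither nitrogen carries a hydrogen or a group, and S9 has just its two ring carbons as partners.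

The right side is two molecules. One is dinitrogen, made up of N1 and N6 alone. The other is an open chain of three non-hydrogen atoms, C7, S9 and C5, with two phenyl groups on C5 and two hydrogens on C7. Its formal charges are a plus on S9 and a minus on C5, both atoms being neutral in the ring.

Two bonds are gone on the product side: C7-N1 breaks and N6-C5 breaks. That cuts the ring on both sides of the nitrogen pair. No bond appears between a new pair of atoms. C7-S9, single in the ring, rises to a double bond in the chain. N1-N6, double in the ring, is a triple bond in dinitrogen.

The energies are electronic, in the gas phase; by reaction energy is meant the difference between the separate, relaxed molecules of the two sides; both levels are run on one set of geometries, from B3LYP-D3(BJ)/def2-SVP. From M06-2X/def2-TZVP to ωB97M-V/def2-TZVP this step's reaction energy goes from -3.5 kcal/mol to 0.6 kcal/mol; that is a shift of +4.1 kcal/mol; the reaction energy's sign turns between the two levels. In this class, with 31 steps counted, the median shift is +3.5 kcal/mol and eight of ten fall between +2.2 kcal/mol and +4.1 kcal/mol; this step is among those counted and lies at the upper end of that span. With a further step of this class in hand, the reaction energy at ωB97M-V/def2-TZVP is estimated as the one at M06-2X/def2-TZVP plus 3.5 kcal/mol, give or take 1.3 kcal/mol, as far as that span reaches from the median; what the margin covers is the shift's spread among the counted steps, not the error of either level. On this step: -3.5 kcal/mol plus 3.5 kcal/mol gives 0.0 kcal/mol, against 0.6 kcal/mol at ωB97M-V/def2-TZVP, a gap of 0.6 kcal/mol, inside the margin.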